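For the step `C[C:9](CO)=[CH2:2].Fc1cc(F)cc([C:6](=[O:7])[O:10][OH:1])c1>>C[C@:9]1(CO)[CH2:2][O:1]1.Fc1cc(F)cc([C:6]([OH:7])=[O:10])c1`, what does the transition state look like, and how high is its barrier?

The forecaster could see the structures, the bonds that change, the level and the medium; it could see no number of the calculation. As drawn, from left to right, this step is an epoxidation of an alkene by a peracid (the Prilezhaev reaction). Partner A is `[CH2:2]=[C:9](C)CO`, which bears C2 and C9, and partner B is `[O:7]=[C:6]([O:10][OH:1])c1cc(F)cc(F)c1`, which bears O1, C6, O7, H1 and O10. Partner A carries a methyl group and a hydroxymethyl group on C9 and two hydrogens on C2, with a double bond between C2 and C9. Partner B has a ring with two fluorine atoms, and C6 on that ring bears the carbonyl oxygen O7 and also O10, which is joined to O1, which carries H1. As drawn, C2-O1 and C9-O1 form, so O1 bridges C2 and C9 in a new ring, and C2-C9 drops to a single bond. On the other partner O1-O10 breaks, O1-H1 breaks and H1-O7 forms. O10-C6 rises to a double bond and C6-O7 drops to a single bond, which leaves a carboxylic acid on the ring.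

The forecaster reasoned that the substituents on C9 would make the alkene a better nucleophile. It reasoned that the two fluorine atoms would make O1 more electrophilic. The forecaster argued that counting from separated molecules would add an entropic cost to the electronic barrier. From these points the forecaster inferred a value for the barrier in free energy. The forecaster expected O1 to sit closer to the less substituted C2 than to C9, and it guessed a length for C2-O1 on that footing. The proton transfer should lag, with H1 still belonging largely to O1. The forecaster guessed a length for H1-O7 to go with that picture. The forecaster expected a stretched oxygen-oxygen bond and long new carbon-oxygen bonds, and that the transition state would be early.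

The optimised saddle point has a single imaginary frequency of 396i cm-1. On the alkene side it holds C2-O1 measuring 2.05 Å at the transition state. The forecast of 2.02 Å for C2-O1 turned out 0.03 Å too short, which counts as a hit. The second new bond to O1 stands at C9-O1 measuring 2.26 Å. Turning to the migrating hydrogen, the structure has H1-O7 measuring 1.65 Å. The forecast of 1.55 Å for H1-O7 turned out 0.10 Å too short, which counts as a hit. On the other side of H1 lies O1-H1 measuring 1.01 Å, against O1-H1 measuring 0.99 Å at the reactant end of the path. The bond between the two peracid oxygens shows O1-O10 measuring 1.82 Å at the transition state, against O1-O10 measuring 1.43 Å at the reactant end of the path.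

How far has each bond come? Charges are IAO charges and bond orders are Wiberg bond orders in the IAO basis, at B3LYP-D3(BJ)/def2-SVP. For the two new bonds to O1, the bond order of C2-O1 at the transition state, 0.33, is larger than that of C9-O1, 0.20. C2-O1 has covered 35% of the way to its product bond order at the transition state, and C9-O1 has covered 22% of the way to its product bond order. O1-O10 has covered 46% of the way to its product bond order, and H1-O7 has covered 13% of the way to its product bond order. The several forming and breaking bonds have made 25% of their change in bond order on average. Concerning the look of the saddle point, the blind forecast that the transition state would be early holds: the transition state is early.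

Energies come next, and with them the frontier orbitals of the two partners. The level is PBE0-D3(BJ)/def2-TZVP//B3LYP-D3(BJ)/def2-SVP in the gas phase, the energies are given in free energy (harmonic, 1 atm) and a barrier is counted from the separated molecules, unless something else is named. The gap from the HOMO of partner A to the LUMO of partner B at B3LYP-D3(BJ)/def2-SVP, 4.6 eV, is smaller than the gap from the HOMO of partner B to the LUMO of partner A at B3LYP-D3(BJ)/def2-SVP, 7.9 eV. The charges at the saddle point go with this pair of gaps. Partner A has given up 0.34 e of charge at the transition state, and partner B has taken up 0.34 e of charge at the transition state. At the atom level, C2 carries -0.21 e on C2 at the transition state, beside -0.34 e on C2 at the reactant end of the path, and O10 carries -0.34 e on O10 at the transition state, beside -0.16 e on O10 at the reactant end of the path.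

Reaching the saddle point costs each partner a distortion and repays part of it through their interaction. The 1.5 kcal/mol of electronic energy to distort partner A, the 25.6 kcal/mol of electronic energy to distort partner B and the electronic interaction energy of -22.1 kcal/mol between them add up to the barrier of 5.0 kcal/mol in electronic energy above the separated molecules at B3LYP-D3(BJ)/def2-SVP in the gas phase. Across the whole step, the two sides are separated by a reaction energy of -52.4 kcal/mol at PBE0-D3(BJ)/def2-TZVP//B3LYP-D3(BJ)/def2-SVP in the gas phase, in free energy (harmonic, 1 atm), between the separate, relaxed molecules of the two sides. The answer to the second half of the question is a 23.0 kcal/mol barrier at PBE0-D3(BJ)/def2-TZVP//B3LYP-D3(BJ)/def2-SVP in the gas phase, in free energy (harmonic, 1 atm), above the separated molecules. The blind forecast of 23.0 kcal/mol for the barrier in free energy (harmonic, 1 atm) above the separated molecules at PBE0-D3(BJ)/def2-TZVP//B3LYP-D3(BJ)/def2-SVP in the gas phase turned out exactly right, which counts as a hit.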